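In the step `C[C:7](C)=[S+:2][O-:8].FC(F)(F)C[C:1]#[CH:9]>>C[C:7]1(C)[S:2][O:8][CH:9]=[C:1]1CC(F)(F)F`, C7 of the first molecule carries two methyl groups and is doubly bonded to S2. S2 bears a formal positive charge and holds O8, which bears a formal negative charge. In the second molecule a triple bond joins C9, which carries one hydrogen, to C1, which carries a methylene group. The trifluoromethyl group stands on that methylene, one atom away from C1. As drawn, from left to right, this step is a 1,3-dipolar cycloaddition of a sulfine (a thiocarbonyl oxide) to an alkyne. Two bonds form, C7-C1 and O8-C9, and in the product they close a ring of five atoms: C7, S2, O8, C9 and C1. C7-S2 drops to a single bond, and the triple bond C1-C9 becomes the double bond of the ring. The product carries no formal charges. In its ring the carbon C7 with the two methyl groups stands next to C1 with the methylene group, while C9 keeps its hydrogen and is bonded to O8.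

How high is the barrier to this ring closure, how much energy separates the two sides, and how far do these numbers differ from one level to the next? The saddle point and the minima on both sides were optimised at B3LYP-D3(BJ)/def2-SVP, and every other level here is a single point on those same structures. The setting, unless another is named: electronic energy, B3LYP-D3(BJ)/def2-SVP, the gas phase, with a barrier measured from the separated molecules. The calculation places the saddle point at a 14.7 kcal/mol barrier above the separated molecules, in electronic energy at B3LYP-D3(BJ)/def2-SVP in the gas phase. For the two sides of the step, it gives a -60.1 kcal/mol reaction energy between the separate, relaxed molecules of the two sides, in electronic energy at B3LYP-D3(BJ)/def2-SVP in the gas phase.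

What number appears when the basis set is replaced? B3LYP-D3(BJ)/def2-TZVP keeps the name of the functional and carries another basis set. Single-point energies on the same structures come to a 22.9 kcal/mol barrier above the separated molecules, in electronic energy at B3LYP-D3(BJ)/def2-TZVP//B3LYP-D3(BJ)/def2-SVP in the gas phase. Between the two sides stands a -40.5 kcal/mol reaction energy between the separate, relaxed molecules of the two sides, in electronic energy at B3LYP-D3(BJ)/def2-TZVP//B3LYP-D3(BJ)/def2-SVP in the gas phase. Going from B3LYP-D3(BJ)/def2-SVP to B3LYP-D3(BJ)/def2-TZVP//B3LYP-D3(BJ)/def2-SVP, in electronic energy in the gas phase, raises the barrier, counted from the separated molecules, by 8.2 kcal/mol.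

The remaining level, M06-2X/6-31G(d), has a different functional and a different basis set. On the saddle point it gives a 17.5 kcal/mol barrier above the separated molecules, in electronic energy at M06-2X/6-31G(d)//B3LYP-D3(BJ)/def2-SVP in the gas phase. For the two sides it gives a -64.3 kcal/mol reaction energy between the separate, relaxed molecules of the two sides, in electronic energy at M06-2X/6-31G(d)//B3LYP-D3(BJ)/def2-SVP in the gas phase. Going from B3LYP-D3(BJ)/def2-SVP to M06-2X/6-31G(d)//B3LYP-D3(BJ)/def2-SVP, in electronic energy in the gas phase, raises the barrier, counted from the separated molecules, by 2.8 kcal/mol.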